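`COc1ccc([N:1]=[N+:8]=[N-:7])cc1.OC[C:3]#[CH:9]`

I look at five atoms: N1, N8 and N7 of the azide chain, C3 and C9 of the alkyne. These five make the ring of the transition state. Here is the step as drawn, read from left to right: `COc1ccc([N:1]=[N+:8]=[N-:7])cc1.OC[C:3]#[CH:9]>>COc1ccc(-[n:1]2[n:8][n:7][c:3](CO)[cH:9]2)cc1`. N1 carries the benzene ring with its methoxy group. C3 carries the hydroxymethyl group. C9 carries a hydrogen. N1-C9 forms. N7-C3 forms. The product has a five-membered ring with three nitrogens and two carbons in it. As drawn, from left to right, this step is a 1,3-dipolar cycloaddition of an azide to an alkyne.

Now the open questions. How high is the barrier of this one saddle point? Is it one number or several? How far does it move when I keep the geometries and change only the level? How far does it move when a continuum surrounds the molecules?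

I begin with a convention. The setting, unless another is named: electronic energy, ωB97M-V/def2-TZVP//B3LYP-D3(BJ)/def2-SVP, the gas phase, with a barrier measured from the separated molecules. The calculation finds a barrier of 18.3 kcal/mol at ωB97M-V/def2-TZVP//B3LYP-D3(BJ)/def2-SVP in the gas phase, in electronic energy, above the separated molecules. I note that number and move on.

Next I keep the structures and change only the level. The barrier in electronic energy above the separated molecules in the gas phase, always with the saddle point and the minima on both sides as optimised at B3LYP-D3(BJ)/def2-SVP, comes to 11.8 kcal/mol at B3LYP-D3(BJ)/def2-SVP, 15.9 kcal/mol at M06-2X/6-31G(d), 16.3 kcal/mol at ωB97X-D/def2-SVP and 18.3 kcal/mol at ωB97M-V/def2-TZVP. I want each shift against the level that made the geometries. I take the comparisons one at a time. For the first, going from B3LYP-D3(BJ)/def2-SVP to M06-2X/6-31G(d)//B3LYP-D3(BJ)/def2-SVP, in electronic energy in the gas phase, raises the barrier, counted from the separated molecules, by 4.1 kcal/mol. For the second, going from B3LYP-D3(BJ)/def2-SVP to ωB97X-D/def2-SVP//B3LYP-D3(BJ)/def2-SVP, in electronic energy in the gas phase, raises the barrier, counted from the separated molecules, by 4.5 kcal/mol. I write both down and pass no judgement on them.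

Now the medium. I go back to the level of the geometries. I take one solvent through two models. With the first model, going from the gas phase to a conductor-like polarizable continuum model of acetonitrile at B3LYP-D3(BJ)/def2-SVP, in electronic energy, raises the barrier, counted from the separated molecules, by 2.8 kcal/mol. With the second, going from the gas phase to the SMD (solvation model based on density) continuum model of acetonitrile at B3LYP-D3(BJ)/def2-SVP, in electronic energy, raises the barrier, counted from the separated molecules, by 1.4 kcal/mol. Then I take a second solvent through the same two models. Again I start with the first model: going from the gas phase to a conductor-like polarizable continuum model of toluene at B3LYP-D3(BJ)/def2-SVP, in electronic energy, raises the barrier, counted from the separated molecules, by 1.6 kcal/mol. I finish the list with the second: going from the gas phase to the SMD (solvation model based on density) continuum model of toluene at B3LYP-D3(BJ)/def2-SVP, in electronic energy, moves the barrier, counted from the separated molecules, by 0.1 kcal/mol: the two values count as about the same.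

One question remains. Where does the step lead? It leads to the closed ring of the product. The step has a -64.2 kcal/mol reaction energy at B3LYP-D3(BJ)/def2-SVP in the gas phase, in electronic energy, between the minima at the two ends of the path. The step also has a -68.7 kcal/mol reaction energy at ωB97M-V/def2-TZVP//B3LYP-D3(BJ)/def2-SVP in the gas phase, in electronic energy, between the minima at the two ends of the path.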